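`N#Cc1cccc(-c2ccccc2[C:5]2=[CH:3][C:10](=[O:8])[C:6](=[O:9])[O:2]2)c1`

Let me read the drawing first. The ring as drawn has five members. I walk round it: O2, C5, C3, C10, C6, and back to O2. C5 carries a phenyl ring, and that ring bears a second phenyl ring with a cyano group. C3 is a plain ring carbon with one hydrogen, double-bonded to C5. C10 carries the carbonyl oxygen O8. C6 carries the carbonyl oxygen O9 and sits between O2 and C10.

Here is the step: `N#Cc1cccc(-c2ccccc2[C:5]2=[CH:3][C:10](=[O:8])[C:6](=[O:9])[O:2]2)c1>>N#Cc1cccc(-c2ccccc2[C:5]([CH:3]=[C:10]=[O:8])=[O:2])c1.[C-:6]#[O+:9]`.

As drawn, from left to right, this step is a loss of carbon monoxide from a furan-2,3-dione to an alpha-oxoketene.

I count the changes. Two bonds break, O2-C6 and C6-C10, and C6 leaves with O9 as carbon monoxide. C3-C5 drops to a single bond. C3-C10 rises to a double bond. O2-C5 rises to a double bond, and C6-O9 rises to a triple bond.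

So what would one expect from these structures? The forecaster reasoned that the adjacent carbonyls on C10 and C6 would make C6-C10 a weak link. It reasoned that carbon monoxide would pay back only once both bonds were largely gone. The forecaster assumed that the forming ketene would be costly in energy. It guessed a figure for the barrier from these points. The forecaster expected O2-C6 to stretch first. It reasoned that loosening this bond would let a lone pair on O2 push electron density through C5 and C3 toward C10. That push should weaken C6-C10 from behind. C6-C10 should then rupture as carbon monoxide departs. The forecaster pictured a single event with no intermediate and no hidden second stage. It expected a transition state near the middle of the path because the fragments would be only partly formed at the saddle.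

Now I turn to the calculation. The level is B3LYP-D3(BJ)/def2-SVP in the gas phase and the energies are given in electronic energy, unless something else is named; a barrier is counted from the minimum at the reactant end of the path. Bond orders are Wiberg bond orders in the IAO basis and charges are IAO charges.

I take O2-C6 and C6-C10 as my two gauges. 2% into the stretch of the path in which the bonds change, the electronic energy at B3LYP-D3(BJ)/def2-SVP in the gas phase stands at 5.2 kcal/mol above the minimum at the reactant end of the path; O2-C6 is 1.48 Å long (bond order 0.88), C6-C10 is 1.62 Å long (0.83).

Where does the transition state lie? The transition state lies at 48% of the stretch of the path in which the bonds change. The blind forecast that the transition state would be central does not hold: judged by how far the bond changes have come at the transition state, 67% on average (under 40% early, over 60% late), the transition state is late; the per cent of the stretch says where it lies on the way, which is another measure.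

Do O2-C6 and C6-C10 change one after the other? O2-C6 is half changed at 26% of the stretch of the path in which the bonds change, and C6-C10 is half changed at 43% of that stretch. At the transition state, O2-C6 is further along than C6-C10. The blind forecast that O2-C6 would change before C6-C10 along the path holds: along the path O2-C6 changes before C6-C10.

Next, the shape of the whole event. The forecast that the path would run in one stage holds: along the path the bonds change in one stage.

How high is the barrier? The calculation gives a barrier in electronic energy above the minimum at the reactant end of the path at ωB97M-V/def2-TZVP//B3LYP-D3(BJ)/def2-SVP in the gas phase that comes to 27.2 kcal/mol. Beside it stands a barrier in electronic energy above the minimum at the reactant end of the path at B3LYP-D3(BJ)/def2-SVP in the gas phase that comes to 27.6 kcal/mol. The blind forecast of 32.0 kcal/mol for the barrier in electronic energy above the minimum at the reactant end of the path at B3LYP-D3(BJ)/def2-SVP in the gas phase came out 4.4 kcal/mol too high.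

I go back to my two gauges, O2-C6 and C6-C10. 97% into the stretch of the path in which the bonds change, the electronic energy at B3LYP-D3(BJ)/def2-SVP in the gas phase stands at 22.6 kcal/mol above the minimum at the reactant end of the path; O2-C6 is 2.46 Å long (bond order 0.07), C6-C10 is 2.70 Å long (0.05). The point at 97% of that stretch is not the path's end: its energy stands 5.0 kcal/mol above the minimum at the product end of the path. The step carries a reaction energy in electronic energy between the minima at the two ends of the path at B3LYP-D3(BJ)/def2-SVP in the gas phase that comes to 17.6 kcal/mol.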